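Look at the two drawn molecules with me. On seeing them, the forecaster thought of one exchange among four atoms closed into a small ring. Here is what is drawn: `C=[CH2:7].[H]/N=[C:1](/C)[OH:4]>>[H]/N=[C:1](/C)[CH:7]=C.[OH2:4]`. To fix the names, partner A is `C=[CH2:7]`, which bears H7 and C7, and partner B is `[H]/N=[C:1](/C)[OH:4]`, which bears C1 and O4. C1-C7 forms and O4-H7 forms, while C7-H7 breaks and C1-O4 breaks. The products are `[H]/N=C(/C)C=C` and `O`.

How did the reasoning toward a barrier go? The forecaster reasoned that orbitals in so small a ring would overlap poorly. It reasoned that the hydrogen would have to pass between two heavy atoms kept close to each other. The strong vinylic bond to hydrogen was expected to be largely broken before the new carbon-carbon bond paid anything back. The forecaster judged that nothing in either molecule would ease the crossing. The imidic carbon was thought to be neither a good electrophile nor a good nucleophile toward the alkene, and the hydroxyl oxygen was thought to be a weak base toward a vinylic hydrogen. The alkene was expected to offer no polarization that could steer the attack. The forecaster concluded that the barrier should lie where thermal four-center exchanges with cleavage of a bond from carbon to hydrogen lie. It guessed slightly under that, since the developing conjugation was expected to help somewhat.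

And the geometry? The forecaster argued that the hydrogen transfer should be well advanced, since cleaving the vinylic bond to hydrogen was expected to be the hardest part. The carbon-carbon bond was expected to be only partly made. With some coordinates ahead and some behind, the forecaster pictured a transition state in the middle of the path.

Now you can turn to the computed path. At the saddle point the reacting atoms form a ring of four atoms, and the path runs in one stage. Start with the carbon-carbon contact: the optimised structure has C1-C7 at 1.97 Å at the transition state. The forecast of 2.15 Å for C1-C7 was 0.18 Å too long. What about the hydrogen on its way? It starts from C7-H7 at 1.09 Å at the reactant end of the path, and the saddle point shows C7-H7 at 1.34 Å at the transition state. On this length, the forecast of 1.40 Å for C7-H7 was 0.06 Å too long, which counts as a hit.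

The other two sides of the ring complete the geometry, with O4-H7 at 1.26 Å and C1-O4 at 1.82 Å.

How far have the bonds come? One convention is needed here: bond orders are Wiberg bond orders in the IAO basis and charges are IAO charges, at B3LYP-D3(BJ)/def2-SVP. In the calculation, C1-C7 stands at 40% of its change in bond order at the transition state, and O4-H7 stands at 42% of its change in bond order. For the two breaking bonds, C7-H7 stands at 55% of its change in bond order, and C1-O4 stands at 56% of its change in bond order. Over the whole ring, on average the four forming and breaking bonds stand at 48% of their change in bond order. As to where the saddle point lies, the blind forecast that the transition state would be central holds: this is a central transition state.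

Energies remain, and they need a convention too: unless something else is named, an energy here is an electronic energy at ωB97M-V/def2-TZVP on geometries from B3LYP-D3(BJ)/def2-SVP in the gas phase, and a barrier is counted from the complex of the two partners. What does it cost to bend each partner into shape? The calculation finds 22.6 kcal/mol of electronic energy to distort partner A into its transition-state shape at B3LYP-D3(BJ)/def2-SVP in the gas phase. For the other molecule it is 50.3 kcal/mol of electronic energy to distort partner B into its transition-state shape at B3LYP-D3(BJ)/def2-SVP in the gas phase. How high is the climb itself? It comes out as an 83.9 kcal/mol barrier in electronic energy above the complex of the two partners at ωB97M-V/def2-TZVP//B3LYP-D3(BJ)/def2-SVP in the gas phase. The blind forecast of 68.0 kcal/mol for the barrier in electronic energy above the complex of the two partners at ωB97M-V/def2-TZVP//B3LYP-D3(BJ)/def2-SVP in the gas phase was 15.9 kcal/mol too low.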